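`Br[C:7]#[N+:4][O-:6].CO[C:5]1=[CH:2]CCCC1=O>>CO[C@@:5]12C(=O)CCC[C@@H:2]1[C:7](Br)=[N:4][O:6]2`

`N#C[C:7]#[N+:4][O-:6].CO[C:5]1=[CH:2]CCCC1=O>>CO[C@:5]12C(=O)CCC[C@H:2]1[C:7](C#N)=[N:4][O:6]2`

One class holds both reactions shown: taken from left to right as drawn, either one is a 1,3-dipolar cycloaddition of a nitrile oxide to an alkene.

The bromo member and the cyano member differ in one group: the substituent on C7, a bromine atom in the bromo member and a cyano group in the cyano member. On the left-hand side of each reaction stand two molecules: a nitrile oxide, with the chain C7, N4, O6 and formal charges on N4 and O6, and a six-membered cyclic ketone that carries a methoxy group on C5 and has a double bond between C5 and C2. On the right-hand side stands one bicyclic molecule. Its two new bonds are C7-C2 and O6-C5. They close a five-membered ring of C2, C5, O6, N4 and C7, fused to the carbocycle along C2-C5. C2-C5 drops to a single bond. C7-N4, a triple bond on the left-hand side, is a double bond on the right-hand side, and the formal charges are gone. No connection between two atoms is gone in either reaction. The changed group sits directly on C7, an atom whose bonds change, on both sides: on the left-hand side at the end of the nitrile oxide, on the right-hand side on the ring carbon between N4 and C2.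

For both members the reaction energy is taken between the separate, relaxed molecules of the two sides, right-hand side less left-hand side; which member has the lower, that is the more negative, reaction energy is said only for differences above 1.0 kcal/mol; only the level changes; the reaction energies stay electronic and in the gas phase; the same structures, those optimised at B3LYP-D3(BJ)/def2-SVP, are used at both levels. The reaction energies at M06-2X/def2-TZVP are -53.3 kcal/mol (the bromo member) and -47.1 kcal/mol (the cyano member); the bromo member's reaction energy is the lower of the two, by 6.2 kcal/mol. The bromo member has a reaction energy of -58.5 kcal/mol at ωB97M-V/def2-TZVP, the cyano member one of -52.5 kcal/mol; the bromo member's reaction energy is the lower of the two, by 6.0 kcal/mol. The difference, the cyano member's reaction energy less the bromo member's, is itself a reaction energy: that of a formal exchange, the cyano member's reaction run forwards and the bromo member's run backwards. The step from M06-2X/def2-TZVP to ωB97M-V/def2-TZVP changes the reaction energy of the bromo member by -5.2 kcal/mol and that of the cyano member by -5.4 kcal/mol; with its sign, the difference is +6.2 kcal/mol before and +6.0 kcal/mol after the change, 0.2 kcal/mol apart. For this class the count runs over 865 pairs, which draw on 961 reactions: the median sizes are 4.3 kcal/mol for the shift of a reaction energy and 0.3 kcal/mol for the change of a difference; in eight pairs out of ten the change stays at 0.7 kcal/mol or less; a lower member is named at M06-2X/def2-TZVP in 595 pairs; at ωB97M-V/def2-TZVP that member stays lower in 561, gives way in none, and the call is too close in 34; that count includes this pair. If a further pair from the class is to be judged, the difference at M06-2X/def2-TZVP serves as the estimate at ωB97M-V/def2-TZVP, to within 0.7 kcal/mol eight times out of ten; of the 595 ranked pairs the ranking survives in 561; one reaction energy alone shifts by 4.3 kcal/mol in the median, at least double the 0.3 kcal/mol of a difference; what is measured is the change of level, not the error of either level. In this pair the difference changes by 0.2 kcal/mol, within the rule's 0.7 kcal/mol; at M06-2X/def2-TZVP as at ωB97M-V/def2-TZVP, the lower reaction energy belongs to the bromo member.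

How often such an estimate holds was counted on some computed cases of the class; for further cases it may hold less often.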